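In `CC[C:2](O)([OH:6])[CH2:4]C` the carbon C2 carries two hydroxyl groups and two ethyl groups. One hydroxyl group is O6 with its hydrogen H6, and one ethyl group is attached through its methylene carbon C4. The partner `[O:1]=[NH:9]` consists of a nitrogen-oxygen double bond, N9-O1, with one hydrogen on nitrogen. The products are `CC[C:2](O)=[O:6]` and `C[CH2:4][NH:9][OH:1]`. Comparing the two sides, N9-C4 forms and O1-H6 forms, while C4-C2 breaks and H6-O6 breaks. C2-O6 rises to a double bond, and N9-O1 drops to a single bond. The reacting atoms C2, O6, H6, O1, N9 and C4 close a ring of six atoms at the transition state.

The forecaster reasoned that handing an unactivated saturated carbon from one centre to another should be costly, since the carbon-carbon bond would have to be cleaved with poor overlap. It thought that the second hydroxyl group on C2 and the developing carbonyl group would help to push the ethyl group off. The forecaster judged the nitroso nitrogen to be a good electrophile, which should soften the cost further. The forecaster argued that moving a proton between two oxygen atoms should be easy, and that removing it from O6 would be what empowers the loss of the carbon group. It therefore expected H6 to be stretched markedly away from O6 at the saddle point, with C4 still held at a long distance from N9. By share of bond-order change, the forecaster expected H6-O6 to be further along than N9-C4.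

The saddle point and the energies are the RGD1 data set's: electronic energies at B3LYP-D3/TZVP in the gas phase, each side as the set optimised it, each molecule on its own. The set assigned the saddle point to this reaction with a trained classifier and reports no path followed from it at a DFT level. Bond orders (Wiberg, IAO basis) and IAO charges are ours, at B3LYP-D3(BJ)/def2-SVP on the set's geometries.

The optimised saddle point has lengths of 2.23 Å for N9-C4 and 1.39 Å for O1-H6 and 2.31 Å for C4-C2 and 1.06 Å for H6-O6 at the transition state. For the new bond to nitrogen, the forecast of 2.10 Å for N9-C4 came out 0.13 Å too short, which counts as a hit. The forecast of 1.25 Å for H6-O6 came out 0.19 Å too long. How far has each bond come? Among the breaking bonds, C4-C2 has made 57% of its change in bond order, and H6-O6 has made 31% of its change in bond order. Among the forming bonds, N9-C4 has made 35% of its change in bond order, and O1-H6 has made 31% of its change in bond order. In the comparison of carbon transfer partners, at the transition state, C4-C2 is further along than N9-C4. As to the hydrogen against the carbon: the blind forecast that H6-O6 would be further along than N9-C4 at the transition state stays open: the calculation does not settle it. Over the whole ring, the four forming and breaking bonds have made 39% of their change in bond order on average at the transition state, and the saddle point is early.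

How high is the climb? The calculation finds a 51.2 kcal/mol barrier above the separate reactants. On that energy, the blind forecast of 45.0 kcal/mol for the barrier came out 6.2 kcal/mol too low. The two sides differ by a reaction energy of -37.5 kcal/mol. The way back faces a reverse barrier of 88.8 kcal/mol above the separate products. A second calculation, at the more reliable ωB97M-V/def2-TZVP//B3LYP-D3(BJ)/def2-SVP and with each molecule at its lowest located minimum, gives this step a forward barrier of 64.4 kcal/mol and a reaction energy of -31.8 kcal/mol.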